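`CC(C)(C)[C@H]1C[C@H:7]2[N:8]=[N:9][C@@H:5]1[CH:3]=[N:1]2>>CC(C)(C)[C@H]1C[CH:7]=[N:1][CH:3]=[CH:5]1.[N:9]#[N:8]`

`FC(F)(F)[C@@H]1C[C@@H:7]2[N:8]=[N:9][C@H:5]1[CH:3]=[N:1]2>>FC(F)(F)[C@@H]1C[CH:7]=[N:1][CH:3]=[CH:5]1.[N:9]#[N:8]`

Each of the two reactions drawn here, read from left to right, is a retro-Diels-Alder loss of dinitrogen from the bridged adduct of an azine and an alkene or allene.

The cage is the same in the tert-butyl member and the trifluoromethyl member. Two bridgehead carbons, C5 and C7, are joined by three bridges of two atoms each. One bridge is the nitrogen pair N8 and N9, linked by a double bond, with N9 on C5 and N8 on C7. The second is C3 and N1, also linked by a double bond, with C3 on C5 and N1 on C7. The third is a saturated two-carbon bridge: a methylene on C7, and on C5 a ring carbon that carries a single group.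

In each reaction C5-N9 and N8-C7 break, and no new link between atoms forms. N9-N8 rises to a triple bond, C5-C3 rises to a double bond, C7-N1 rises to a double bond, and N1-C3 drops to a single bond.

The one change is that group: tert-butyl in one member, trifluoromethyl in the other. Its carbon is bonded to C5, so the group stands next to an atom that loses a bond, and the methylene separates its carbon from C7.

One product is dinitrogen, made of N8 and N9. The other is a six-membered ring with one nitrogen and two double bonds, and the group stays on one of its two saturated carbons.

One set of geometries, from B3LYP-D3(BJ)/def2-SVP, serves both levels; the kind of energy and the medium stay the same throughout: electronic energy, in the gas phase; at 1.0 kcal/mol or less a gap counts as too close to call; the zero of both barriers is the reactant at its lowest located minimum.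

The barriers at B3LYP-D3(BJ)/def2-SVP are 9.3 kcal/mol for the tert-butyl member and 7.7 kcal/mol for the trifluoromethyl member; the trifluoromethyl member's is the lower by 1.6 kcal/mol.

For the tert-butyl member the barrier at ωB97M-V/def2-TZVP is 12.9 kcal/mol, for the trifluoromethyl member it is 11.5 kcal/mol; the trifluoromethyl member's is the lower by 1.4 kcal/mol.

From B3LYP-D3(BJ)/def2-SVP to ωB97M-V/def2-TZVP the tert-butyl member's barrier moves by +3.6 kcal/mol and the trifluoromethyl member's by +3.8 kcal/mol; the gap between the two, counted as the trifluoromethyl member's barrier less the tert-butyl member's, changes from -1.6 kcal/mol to -1.4 kcal/mol, by 0.2 kcal/mol.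

For the 416 pairs counted in this class, which 385 reactions make up, 3.4 kcal/mol is the median size of a barrier's move and 0.2 kcal/mol that of a gap's; eight of ten gaps move by 0.4 kcal/mol or less; the order that is called at B3LYP-D3(BJ)/def2-SVP, in 71 pairs, stands at ωB97M-V/def2-TZVP in 56, is turned round in none and is too close to call in 15; this pair is among those counted.

If a further pair of this class is in question, the gap at ωB97M-V/def2-TZVP is usually found within 0.4 kcal/mol of the gap at B3LYP-D3(BJ)/def2-SVP; a barrier by itself moves by 3.4 kcal/mol in the median, at least twice as far as a gap (0.2 kcal/mol); these numbers are on the change of level alone, not on how true either level is.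

Here the gap moves by 0.2 kcal/mol, which is within the allowance of 0.4 kcal/mol; the order of the two holds, with the trifluoromethyl member the lower at B3LYP-D3(BJ)/def2-SVP as at ωB97M-V/def2-TZVP.

How often such an estimate holds was counted on some computed cases of the class; for further cases it may hold less often.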